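Bonds to make and break, reading off `CC(C)(c1ccccc1)[C:7]#[CH:1].C[S:2][OH:4]>>CC(C)(c1ccccc1)[C:7](=[CH2:1])[S@@:2](C)=[O:4]`: C1-H4 forms, C7-S2 forms, O4-H4 breaks. As drawn, from left to right, this step is a syn addition of a sulfenic acid to an alkyne over five centres, giving the vinyl sulfoxide. The alkyne `[CH:1]#[C:7]C(C)(C)c1ccccc1` is terminal: C1 carries one hydrogen, and C7 carries a quaternary carbon, which bears two methyl groups and a phenyl ring. The partner `C[S:2][OH:4]` is methanesulfenic acid, in which S2 carries a methyl group and O4, and O4 carries H4. In the product `[CH2:1]=[C:7]([S@@:2](C)=[O:4])C(C)(C)c1ccccc1`, C1 is a methylene end, bearing the former H4 along with its original hydrogen, and C7 bears S2 as well as the quaternary carbon. C1-C7, a triple bond in the alkyne, is drawn as a double bond here. S2 now has three neighbours, the methyl carbon, C7 and O4, with a sulfur-oxygen double bond and a drawn stereocentre at sulfur, and O4 is a terminal oxygen. Electronic energies in the gas phase, barriers from the separated molecules; both levels on geometries from B3LYP-D3(BJ)/def2-SVP. This step's barrier is 3.5 kcal/mol at B3LYP-D3(BJ)/def2-SVP and 6.0 kcal/mol at B3LYP-D3(BJ)/def2-TZVP: it moves by +2.5 kcal/mol. The median move among 338 steps of its class computed alike is +1.7 kcal/mol; eight of ten of those steps lie between +1.2 kcal/mol and +2.8 kcal/mol: this step lies inside that span. For a next step of this class computed alike, add the class's median to its barrier at B3LYP-D3(BJ)/def2-SVP and allow 1.1 kcal/mol either way for the barrier at B3LYP-D3(BJ)/def2-TZVP: no fewer than eight of ten counted steps lay within the allowance. On this step itself the barrier at B3LYP-D3(BJ)/def2-SVP lies 2.5 kcal/mol from the one at B3LYP-D3(BJ)/def2-TZVP; the median added brings it to 5.2 kcal/mol, 0.8 kcal/mol away: within the allowance. This step belongs to the 338 steps counted.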